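`CC(=O)ON[CH:8]=O.O=[C:10]=[NH:5]>>CC(=O)ON[C:8](=O)[C:10](=O)[NH2:5]` is the first reaction and `N=[C:6]=[CH2:1].C=[C:7](C)[C:3](=O)O>>[H]/N=[C:6](/[CH2:1][C:3](=O)O)[C:7](=C)C` is the second reaction; these are my notes on the pair, starting from what the drawings say.

Start with the first reaction. Going in is `CC(=O)ON[CH:8]=O`, a formamide whose nitrogen bears an acetoxy group through oxygen and keeps one hydrogen of its own. C8 is the formyl carbon: it holds the carbonyl oxygen, that nitrogen and H8. The partner is isocyanic acid, `O=[C:10]=[NH:5]`. C10 sits in the middle of it, with a double bond to oxygen and a double bond to N5, and N5 carries a hydrogen that stays put throughout. Reading across the arrow, C8-C10 forms, which joins the two carbons directly. N5-H8 forms and C8-H8 breaks, so H8 leaves C8 and ends up on N5. C10-N5 drops to a single bond, while C10 keeps its double bond to oxygen. The atoms C8, C10, N5 and H8 make up the ring of four atoms at the saddle point. The acetoxy group, a methyl on a carbonyl carbon tied through oxygen to the nitrogen, is drawn the same on both sides of the arrow. What stands at the end is `CC(=O)ON[C:8](=O)[C:10]([NH2:5])=O`: two carbonyl carbons bonded to each other, C8 still attached to the acetoxy-bearing nitrogen, and C10 now an amide carbon whose nitrogen N5 holds the former H8 beside its original hydrogen. The formyl hydrogen is gone, and a new carbon-carbon link is there that was absent at the start.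

The level is ωB97M-V/def2-TZVP on geometries from B3LYP-D3(BJ)/def2-SVP in the gas phase throughout; each barrier is counted from the separated molecules. A frequency calculation at B3LYP-D3(BJ)/def2-SVP gives the zero-point and thermal terms; the temperature is 298.15 K. From electronic energy to free energy, the first reaction's barrier in kcal/mol reads 68.1 (electronic energy), 66.3 (zero-point energy added), 65.8 (enthalpy), 77.5 (free energy, harmonic, 1 atm), 76.1 (free energy, low modes after Grimme, 1 M).

The second reaction brings in `N=[C:6]=[CH2:1]`, a ketenimine. C6 sits in the middle of it, with a double bond to the methylene carbon C1 and a double bond to a nitrogen that carries one hydrogen. Its partner is methacrylic acid, `C=[C:7](C)[C:3](=O)O`, where C7 holds a terminal methylene through a double bond, a methyl group and the carboxylic acid carbon C3. Across the arrow, C1-C3 forms, C6-C7 forms and C3-C7 breaks. Read as a move, the carboxylic acid group leaves C7 and lands on C1. C7 ends up bonded to C6, and it keeps its double bond and its methyl group. C1-C6 drops to a single bond, and the double bond from C6 to nitrogen stays. Going round the ring of four atoms at the saddle point, the atoms are C1, C3, C7 and C6. What stands at the end is `[H]/N=[C:6](/[CH2:1][C:3](=O)O)[C:7](=C)C`: an imine carbon C6 flanked by the methylene C1, which now bears the acid group, and by the isopropenyl carbon C7. Every hydrogen is drawn on the atom it started on: those of the methylene, the nitrogen, the methyl group, the terminal methylene and the acid group all stay where they were.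

The barrier of the second reaction, kind by kind, in kcal/mol: 65.3 (electronic energy), 64.6 (with zero-point energy), 64.2 (enthalpy), 75.8 (free energy, harmonic, 1 atm), 74.6 (free energy, low modes after Grimme, 1 M). At 298.15 K a move of the standard state from 1 atm to 1 M takes 1.9 kcal/mol (RT ln 24.46) off both free-energy barriers: two molecules become one saddle point in each reaction. The low modes' treatment after Grimme moves the first reaction's barrier by about +0.4 and the second's by about +0.7 kcal/mol in the last step, apart from the standard state.

Back to the drawings for the pair. Each reaction brings in a small molecule with one carbon carrying two double bonds, one of them to nitrogen, and that central carbon picks up a new carbon-carbon bond. In each reaction two bonds form, one bond breaks and one double bond drops to a single bond. The double bond that gives way is the one to nitrogen in the first reaction and the one to carbon in the second reaction. What travels is a single hydrogen in the first reaction and a whole carboxylic acid group in the second reaction. The ring of four atoms holds two carbons, a nitrogen and a hydrogen in the first reaction, and four carbons in the second reaction. No molecule in either drawing has a ring of its own. Laying the two sets of changes over each other, in the first reaction a hydrogen is among the atoms whose bonds form or break, in the second reaction none is; both start from two molecules and end as one; the two are paired because their electronic barriers lie within 5.0 kcal/mol, their heavy atoms within three, they share no molecule and are not of one class. In electronic energy the first reaction's barrier is the higher by 2.8 kcal/mol, in free energy (low modes after Grimme, 1 M) by 1.5 kcal/mol: the gap has shrunk by 1.3 kcal/mol. Zero-point energy gives -1.1, the step to enthalpy -0.1, the step to free energy +0.1 and the last step -0.2 kcal/mol to the first reaction's barrier less the second's; a plus raises the first reaction's barrier against the second's. Of the four steps zero-point energy moves the gap most; that step leads in 57 of every 100 pairs of this kind (a hydrogen at the changing bonds in one reaction alone; both from two molecules to one) chosen as this one is, computed alike, in which one step leads at all. With zero-point energy the first reaction's barrier changes by -1.8 and the second reaction's by -0.7 kcal/mol: the lower step is the first reaction's.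

C8-H8 sits on the formyl carbon, which is also bonded to the carbonyl oxygen and to the nitrogen that bears the acetoxy group. Counted off the drawings, the first reaction has six bonds to hydrogen at its start and the second nine. Above 2,500 cm-1 the first reaction has six modes in the two separate molecules and five at the saddle point, the second nine and nine; in both the first count equals the number of bonds to hydrogen atoms; the first reaction has one such mode fewer at its saddle point and one bond to hydrogen that breaks, C8-H8; the second reaction has none fewer and none that breaks. Of the two zero-point steps the modes above 2,500 cm-1 give -4.8 in the first reaction and -0.3 kcal/mol in the second, the lower in the first reaction; all other modes together give +3.0 in the first and -0.4 kcal/mol in the second. The zero-point step is the lower where a hydrogen is among the atoms whose bonds form or break, as in 67 of 100 pairs of this kind; here every pair of the kind is counted, whichever step leads, and only the two zero-point steps are compared. The modes above 2,500 cm-1 are the stretches of the bonds to hydrogen; in the first reaction the hydrogen whose bond breaks has no such stretch at the saddle point, and that stretch's zero-point energy comes off the barrier; the modes above 2,500 cm-1 put 4.5 kcal/mol between the two zero-point steps, and all other modes together close 3.4 kcal/mol of that gap again.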